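In `Cl/[CH:5]=[CH:4]\[CH:9]=[CH2:2].c1coc([CH:7]=[O:6])n1>>Cl[C@H:5]1[CH:4]=[CH:9][CH2:2][O:6][C@H:7]1c1ncco1`, chlorine sits on C5 at one end of the diene, and C2 at the other end is a methylene end. The aldehyde carbon C7 carries the oxazole ring, and O6 is its carbonyl oxygen. As drawn, from left to right, this step is a hetero-Diels-Alder reaction of a diene with a heterodienophile. Two bonds form, C5-C7 and C2-O6, and the reacting atoms form a ring of six atoms in an exo transition state. C5-C4 and C9-C2 each drop to a single bond, C7-O6 drops to a single bond, and C4-C9 rises to a double bond.

The forecaster reasoned that a carbonyl group would be a poorer partner than an alkene because its carbon-oxygen double bond was strong and polar. The oxazole ring was expected to ease the approach somewhat, and the chlorine was expected to deactivate the diene mildly. The forecaster thought that the diene conformation needed for the addition would carry a penalty. It reasoned that the strong carbonyl pi bond would make the step less exothermic than an all-carbon analogue, and that the conjugation of the aldehyde would be lost. It concluded that the step would release energy on balance.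

Unless something else is named, an energy here is an electronic energy at ωB97M-V/def2-TZVP on geometries from B3LYP-D3(BJ)/def2-SVP in the gas phase and a barrier is counted from the separated molecules. The calculation finds a barrier that comes to 30.8 kcal/mol above the separated molecules, in electronic energy at ωB97M-V/def2-TZVP//B3LYP-D3(BJ)/def2-SVP in the gas phase. For the climb, the blind forecast of 28.0 kcal/mol for the barrier in electronic energy above the separated molecules at ωB97M-V/def2-TZVP//B3LYP-D3(BJ)/def2-SVP in the gas phase lies 2.8 kcal/mol under the calculated value.

Two partners also offer a second starting point, their complex. Counting from there yields a barrier that comes to 31.8 kcal/mol above the complex of the two partners, in electronic energy at ωB97M-V/def2-TZVP//B3LYP-D3(BJ)/def2-SVP in the gas phase.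

The same structures can then be taken through other levels. One set of structures, the saddle point and the minima on both sides as optimised at B3LYP-D3(BJ)/def2-SVP, gives a barrier in electronic energy above the separated molecules in the gas phase of 24.9 kcal/mol at B3LYP-D3(BJ)/def2-SVP, 25.3 kcal/mol at B3LYP-D3(BJ)/6-31G(d), 30.5 kcal/mol at M06-2X/def2-TZVP, 32.0 kcal/mol at ωB97X-D/6-311+G(d,p) and 30.8 kcal/mol at ωB97M-V/def2-TZVP. Taken one at a time against the level of the geometries, from B3LYP-D3(BJ)/def2-SVP to B3LYP-D3(BJ)/6-31G(d)//B3LYP-D3(BJ)/def2-SVP the barrier, counted from the separated molecules, moves by 0.4 kcal/mol: the two values count as about the same; both barriers are in electronic energy in the gas phase. From B3LYP-D3(BJ)/def2-SVP to M06-2X/def2-TZVP//B3LYP-D3(BJ)/def2-SVP the barrier, counted from the separated molecules, rises by 5.6 kcal/mol; both barriers are in electronic energy in the gas phase. In the third comparison, from B3LYP-D3(BJ)/def2-SVP to ωB97X-D/6-311+G(d,p)//B3LYP-D3(BJ)/def2-SVP the barrier, counted from the separated molecules, rises by 7.1 kcal/mol; both barriers are in electronic energy in the gas phase.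

A continuum medium is the last setting to vary. At B3LYP-D3(BJ)/def2-SVP, in electronic energy, a conductor-like polarizable continuum model of acetonitrile in place of the gas phase raises the barrier, counted from the separated molecules, by 1.2 kcal/mol. At B3LYP-D3(BJ)/def2-SVP, in electronic energy, the SMD (solvation model based on density) continuum model of acetonitrile in place of the gas phase moves the barrier, counted from the separated molecules, by 0.7 kcal/mol: the two values count as about the same. At B3LYP-D3(BJ)/def2-SVP, in electronic energy, a conductor-like polarizable continuum model of toluene in place of the gas phase moves the barrier, counted from the separated molecules, by 0.7 kcal/mol: the two values count as about the same. At B3LYP-D3(BJ)/def2-SVP, in electronic energy, the SMD (solvation model based on density) continuum model of toluene in place of the gas phase moves the barrier, counted from the separated molecules, by 0.6 kcal/mol: the two values count as about the same.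

The path ends with a reaction energy of -25.1 kcal/mol between the minima at the two ends of the path, in electronic energy at ωB97M-V/def2-TZVP//B3LYP-D3(BJ)/def2-SVP in the gas phase. The same path has a reaction energy of -19.6 kcal/mol between the minima at the two ends of the path, in electronic energy at B3LYP-D3(BJ)/def2-SVP in the gas phase. The step has a reaction energy of -25.9 kcal/mol between the separate, relaxed molecules of the two sides, in electronic energy at ωB97M-V/def2-TZVP//B3LYP-D3(BJ)/def2-SVP in the gas phase. The blind forecast of -15.0 kcal/mol for the reaction energy in electronic energy between the separate, relaxed molecules of the two sides at ωB97M-V/def2-TZVP//B3LYP-D3(BJ)/def2-SVP in the gas phase lies 10.9 kcal/mol over the calculated value.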